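`COC[N:7]=[N+:3]=[N-:6].c1coc([C:5]#[CH:2])n1`

What happens to the reaction of an azide with an alkyne when the oxazol-2-yl group on the alkyne is replaced by a 3-fluorophenyl group?

Start with what stays the same. Both reactions use the azide `COCN=[N+]=[N-]`, and in both the alkyne has a hydrogen on one end, C2, and a ring as substituent on the other end, C5. Drawn with labels, the oxazol-2-yl member is `COC[N:7]=[N+:3]=[N-:6].c1coc([C:5]#[CH:2])n1>>COC[n:7]1[n:3][n:6][c:5](-c2ncco2)[cH:2]1`, and the 3-fluorophenyl member is `COC[N:7]=[N+:3]=[N-:6].Fc1cccc([C:5]#[CH:2])c1>>COC[n:7]1[n:3][n:6][c:5](-c2cccc(F)c2)[cH:2]1`. Read the atoms off these drawings: N7 carries the chain with the ether oxygen, N3 is the middle nitrogen and N6 is the terminal one. In both members N7-C2 forms and N6-C5 forms, and at the transition state the reacting atoms make a ring of five atoms.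

The one difference is the group on C5, and C5 is itself an atom that gains a bond. N7-C2 forms at the neighbouring carbon. That leaves several open questions. How high is the barrier in each member? How long is each new bond at the transition state? How far has each bond come? Where does each reaction end?

For all the energies here, energies are given in electronic energy at ωB97M-V/def2-TZVP//B3LYP-D3(BJ)/def2-SVP in the gas phase, unless something else is named, and a barrier is counted from the separated molecules. In the calculation, going from the oxazol-2-yl member to the 3-fluorophenyl member raises the barrier in electronic energy above the separated molecules at ωB97M-V/def2-TZVP//B3LYP-D3(BJ)/def2-SVP in the gas phase by 1.7 kcal/mol, from 18.3 kcal/mol to 20.0 kcal/mol.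

Now look at each transition state, beginning at the carbon that carries the change. For the progress of a bond, by bond order is meant the Wiberg bond order in the IAO basis, at B3LYP-D3(BJ)/def2-SVP. The bond to ask about is N6-C5, and then N7-C2. In the optimised structure, N6-C5 at the transition state of the oxazol-2-yl member, 2.30 Å, is longer than N7-C2, 2.12 Å. Turning to the other member, N7-C2 at the transition state of the 3-fluorophenyl member, 2.14 Å, is shorter than N6-C5, 2.27 Å. Set side by side, the two members are about the same in the N7-C2 distance, the N6-C5 distance, the share of its change in bond order that N7-C2 has made and the share of its change in bond order that N6-C5 has made, all at the transition state.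

Within each member, how do the two new bonds compare in progress? N7-C2 and N6-C5 are about equally far along at the transition state of the oxazol-2-yl member, and at the transition state of the 3-fluorophenyl member, N7-C2 and N6-C5 are about equally far along. And where on the path does this point stand? The transition state is early in both members.

Each step ends in its product, `COCn1cc(-c2ncco2)nn1` and `COCn1cc(-c2cccc(F)c2)nn1`, and there the reaction energy in electronic energy between the separate, relaxed molecules of the two sides at ωB97M-V/def2-TZVP//B3LYP-D3(BJ)/def2-SVP in the gas phase for the 3-fluorophenyl member, -75.4 kcal/mol, is higher than that for the oxazol-2-yl member, -78.1 kcal/mol.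

Finally, here is a second pair of barriers to set beside the first: the barrier in electronic energy above the separated molecules at B3LYP-D3(BJ)/def2-SVP in the gas phase for the 3-fluorophenyl member, 14.4 kcal/mol, is higher than that for the oxazol-2-yl member, 13.2 kcal/mol.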